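Trifluoromethyl member: `C=C[N:8]=[N+:5]=[N-:4].FC(F)(F)C[C:3]#[CH:7]>>C=C[n:8]1[n:5][n:4][cH:7][c:3]1CC(F)(F)F`. Methoxycarbonyloxy member: `C=C[N:8]=[N+:5]=[N-:4].COC(=O)OC[C:3]#[CH:7]>>C=C[n:8]1[n:5][n:4][cH:7][c:3]1COC(=O)OC`. One class holds both reactions shown: taken from left to right as drawn, either one is a 1,3-dipolar cycloaddition of an azide to an alkyne.

The single change between the two structures is one group: the trifluoromethyl member has a trifluoromethyl group where the methoxycarbonyloxy member has a methoxycarbonyloxy group. On the left-hand side of each reaction stand two separate molecules. One is the same in both members: an azide chain N8, N5, N4, with a vinyl group on N8 and N4 at the free end. The other is a terminal alkyne, whose triple bond joins C3 to C7; C7 carries a hydrogen, and C3 carries a methylene carbon that bears the changed group. On the right-hand side of each reaction stands a single molecule, with a five-membered ring of N8, N5, N4, C7 and C3. It has two bonds that the left-hand side lacks: N8-C3 forms and N4-C7 forms. No link between two atoms is gone from the drawing, though C3-C7 is a triple bond on the left-hand side and a ring bond on the right-hand side. The changed group is on no atom whose bonds change: on both sides the methylene carbon stands between it and C3.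

For both members the reaction energy is taken between the separate, relaxed molecules of the two sides, right-hand side less left-hand side; the reaction energies compared are electronic ones, from the single level B3LYP-D3(BJ)/def2-SVP; in the solvent model no structure is relaxed again: reactants and products stand as optimised in the gas phase; lower means more negative or less positive, and a lower member is named only where the two differ by more than 1.0 kcal/mol. For the reaction energy in the gas phase the calculation returns -72.3 kcal/mol for the trifluoromethyl member and -74.8 kcal/mol for the methoxycarbonyloxy member, so that the methoxycarbonyloxy member lies 2.5 kcal/mol lower. In a conductor-like polarizable continuum model of toluene the reaction energy of the trifluoromethyl member is -73.2 kcal/mol and that of the methoxycarbonyloxy member -75.0 kcal/mol, so that the methoxycarbonyloxy member lies 1.8 kcal/mol lower. The methoxycarbonyloxy member's reaction energy less the trifluoromethyl member's equals the energy of an exchange on paper, in which the methoxycarbonyloxy member's reaction runs forwards and the trifluoromethyl member's backwards. As the medium changes, the trifluoromethyl member's reaction energy shifts by -0.9 kcal/mol, the methoxycarbonyloxy member's by -0.2 kcal/mol; the difference was -2.5 kcal/mol and becomes -1.8 kcal/mol: a change of 0.7 kcal/mol. For this class the count runs over 420 pairs, which draw on 327 reactions: a reaction energy shifts by 0.6 kcal/mol in the median, a difference by 0.2 kcal/mol (sizes only); eight in ten differences change by 0.6 kcal/mol at most; a lower member is named in the gas phase in 264 pairs; in the conductor-like model of toluene that member stays lower in 237, gives way in none, and the call is too close in 27; that count includes this pair. If the pair is a new one of this class, no correction is applied: the difference in the gas phase is taken over in the conductor-like model of toluene, and eight times out of ten that misses by 0.6 kcal/mol or less; in 237 of the 264 ranked pairs the lower member stays the same; the 0.2 kcal/mol of a difference compares with 0.6 kcal/mol for a reaction energy on its own: at least double; agreement between the two settings is counted; the accuracy of the continuum model is a separate matter. This pair's own difference changes by 0.7 kcal/mol between the two settings, outside the rule's 0.6 kcal/mol; the ranking is the same both times: the methoxycarbonyloxy member lies lower in the gas phase and in the conductor-like model of toluene.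

How often such an estimate holds was counted on some computed cases of the class; for further cases it may hold less often.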